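Which groups sit on the reacting atoms of `C[C:6](=[O:9])[C:8](c1cccnc1)=[C:4]=[O:10].C[C:5]#[CH:3]>>C[c:6]1[o:9][cH:3][c:5](C)[c:4](=[O:10])[c:8]1-c1cccnc1`? In the ketene, C8 bears a pyridyl group and an acetyl group, and it is doubly bonded to C4, which is doubly bonded to O10. The acetyl group is made up of the carbonyl carbon C6, its oxygen O9 and a methyl group, so C6 stands next to C8. In the alkyne, C5 bears a methyl group and C3 bears a hydrogen, and a triple bond joins the two.

Which atoms end up joined? Reading the labels across the arrow, O9 is bonded to C3 in the product and C4 to C5, so two bonds form: O9-C3 and C4-C5. The methyl-bearing alkyne carbon C5 thus stands next to the carbonyl carbon C4, and the hydrogen-bearing C3 stands next to the ring oxygen O9.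

What becomes of the remaining bonds? The product `C[c:6]1[o:9][cH:3][c:5](C)[c:4](=[O:10])[c:8]1-c1cccnc1` as drawn holds a six-membered ring of five carbons and one oxygen. Written with localised double bonds, C6-C8 rises to a double bond, while O9-C6 and C8-C4 each drop to a single bond. C3-C5 drops to a double bond. C4 keeps O10 as a ketone group between two ring carbons, C8 keeps its pyridyl group and C6 keeps its methyl group. Every atom of both reactants ends up in the product.

How high is the saddle point that joins these structures?

No structure was relaxed in a solvent: each number there rests on single points at the gas-phase geometries and is set against the gas phase; energies are electronic, at B3LYP-D3(BJ)/def2-SVP, the barrier counted from the complex of the two partners; 0.5 kcal/mol or less counts as about the same. For this step the calculation finds a barrier of 22.7 kcal/mol in the gas phase.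

In acetonitrile the conductor-like model raises the barrier by 0.9 kcal/mol and SMD raises it by 1.1 kcal/mol. In toluene the conductor-like model raises the barrier by 0.5 kcal/mol and SMD raises it by 0.5 kcal/mol: both count as about the same as in the gas phase. Acetonitrile and toluene leave the barrier about where the other does, 0.4 kcal/mol apart, both in the conductor-like model.

By charge is meant the IAO charge. The labelled atoms are the ketone oxygen O9 and its carbon C6, the ketene carbons C8 and C4, the ketene oxygen O10 and the alkyne carbons C3 and C5; at them O9-C3 and C4-C5 form, C6-C8 rises to a double bond, O9-C6 and C8-C4 drop to single bonds and C3-C5 drops to a double bond. The labelled atoms bear 0.21 e less charge, whatever its sign, at the transition state than at the reactant end of the path. Of every 100 steps computed alike whose labelled atoms bear over 0.10 e less charge, signs aside, at the transition state, acetonitrile in the conductor-like model lowers the barrier in 31, leaves it about the same in 35 and raises it in 34: this step is one of the 34 with the higher barrier; in SMD acetonitrile raises this step's barrier.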